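The bonds to be made and broken are read from the drawing: `C/[CH:9]=[CH:7]/C(=[OH+])[C:4](C(F)(F)F)=[CH2:3]>>C[C@@H:9]1[CH2:3][C+:4](C(F)(F)F)C(O)=[CH:7]1`. C3-C9 forms, and no bond breaks as drawn. C3-C4 drops to a single bond, C7-C9 drops to a single bond, and the bond between C7 and the carbon that carries the oxygen rises to a double bond. As drawn, from left to right, this step is a Nazarov cyclisation.

The groups around these atoms can also be read directly from the structures. C3 is a methylene end, and C9 bears a methyl group and one hydrogen. C4 bears the trifluoromethyl group. The carbon that carries the oxygen stands between C4 and C7, and its link to oxygen is drawn double on the left and single on the right. The plus sign is drawn on oxygen on the left and on C4 on the right. The product, `C[C@H]1C=C(O)[C+](C(F)(F)F)C1`, holds a five-membered ring.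

The drawing leaves several matters open. How long is the new bond at the transition state? How far has its bond order moved by then, and where do the two bonds drawn double on the left stand? Does the path pass through one stage or several? Does charge gather on either end of the new bond? And how high is the climb?

The optimised structures have C3-C9 measuring 2.02 Å at the transition state and C3-C9 measuring 1.54 Å at the product end of the path. For the electronic description used from here on, the charges are IAO charges and the bond orders are of Wiberg's kind, in the IAO basis, at B3LYP-D3(BJ)/def2-SVP. In the calculation, C3-C9 has made 47% of its change in bond order at the transition state, with a C3-C9 bond order of 0.48. The two bonds drawn double on the left stand at a C3-C4 bond order of 1.40 and a C7-C9 bond order of 1.33. This is a central transition state, and along the path the bonds change in one stage.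

Now the two ends of the new bond, each taken on its own. The methylene end appears as C3 with a charge of -0.16 e at the reactant end of the path and C3 with a charge of -0.20 e at the transition state. The methyl-bearing end appears as C9 with a charge of 0.05 e at the reactant end of the path and C9 with a charge of -0.01 e at the transition state.

The remaining question concerns energy, and the convention needs stating: barriers are counted from the minimum at the reactant end of the path; unless something else is named they are given in free energy (harmonic, 1 atm), in the gas phase, at ωB97M-V/def2-TZVP//B3LYP-D3(BJ)/def2-SVP. The computed climb to the structure just described is a 20.4 kcal/mol barrier in free energy (harmonic, 1 atm) above the minimum at the reactant end of the path at ωB97M-V/def2-TZVP//B3LYP-D3(BJ)/def2-SVP in the gas phase. Where does the step end? The computed profile closes with a 4.4 kcal/mol reaction energy in free energy (harmonic, 1 atm) between the minima at the two ends of the path at ωB97M-V/def2-TZVP//B3LYP-D3(BJ)/def2-SVP in the gas phase.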